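`C[N:8](C)[CH3:3].C=[C:9]=[CH:1]N`

What becomes of C3-C9, N8-C1, C3-N8 and C1-C9 in `C[N:8](C)[CH3:3].C=[C:9]=[CH:1]N>>C=[C:9]([CH:1](N)[N:8](C)C)[CH3:3]`? A carbon-carbon bond forms, a carbon-nitrogen bond forms, a carbon-nitrogen bond breaks and a carbon-carbon double bond becomes a single bond: this pattern the step shares with the other members of its class, steps that start from two molecules, all from a public data set, all recomputed alike. Of a structure only the changing bonds, and which of them have an atom in common, decide on membership; 10 non-hydrogen atoms is the largest member's size.

What are the two molecules? One is trimethylamine: N8 carries three methyl groups, and C3 is the carbon of one of them. The other is aminoallene, a chain of three carbons joined by two double bonds. C1 stands at one end of that chain and carries an amino group and a hydrogen. C9 is the central carbon, double-bonded to C1 on one side and to a methylene end on the other.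

Which bonds change? C3-N8 breaks, and this takes one methyl group off the nitrogen. C3-C9 forms, with C3 as the carbon of that methyl group. N8-C1 forms, with N8 as the nitrogen of the dimethylamino group that is left. C1-C9 drops to a single bond.

What do the reacting atoms make at the saddle point? C3, C9, C1 and N8 form a ring of four atoms there.

What is new in the product? C1 carries two nitrogen groups, the amino group and the dimethylamino group, and C9 carries the methyl group.

Gas phase, electronic energies, barriers from the separated molecules; the geometries come from B3LYP-D3(BJ)/def2-SVP. This step's barrier reads 72.1 kcal/mol at B3LYP/def2-SVP and 63.7 kcal/mol at B3LYP-D3(BJ)/def2-SVP, a move by -8.4 kcal/mol. In its class, 217 steps computed alike, the same change comes to -7.1 kcal/mol in the median and to between -9.3 kcal/mol and -5.9 kcal/mol in eight of ten: this step lies inside that span. For a next step of this class computed alike: add the class's median to the barrier at B3LYP/def2-SVP and allow for 2.2 kcal/mol: in eight of ten or more of these steps the sum lay that near the barrier at B3LYP-D3(BJ)/def2-SVP. If nothing is added, this step's barrier at B3LYP/def2-SVP is 8.4 kcal/mol off the one at B3LYP-D3(BJ)/def2-SVP; the class's median added gives a sum of 65.0 kcal/mol, 1.3 kcal/mol away: within the allowance. This step belongs to the 217 steps counted.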